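`C/[CH:11]=[C-:7]/[NH+:12]=[C:3](\C)O>>C[C:11]#[C:7][NH:12][CH:3](C)O` is the first reaction of this discussion, and `C/[C:4](N)=[N:10]\[C:8](N)=[CH:6]\C>>C[C:4]1(N)[N:10]=[C:8](N)[CH:6]1C` is the second reaction.

Take the first reaction and read along the chain of its reactant. A methyl group stands on C11, which also carries H11 and is doubly bonded to C7. C7 bears the formal negative charge and is joined by a single bond to N12, a nitrogen with one hydrogen and the formal positive charge. N12 is doubly bonded to C3, and C3 carries a second methyl group and a hydroxyl group. The molecule is neutral overall, with two opposite formal charges on neighbouring atoms. Counting off the drawing gives nine bonds to hydrogen: three on each methyl group, then H11, the one on N12 and the one on the hydroxyl oxygen.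

In the step itself, C11-H11 breaks and C3-H11 forms, so H11 leaves one end of the chain and arrives at the other. C11 and C3 are not bonded to each other: C7 and N12 stand between them along the chain. C3-N12 drops to a single bond. C7-C11, drawn double in the reactant, is drawn triple in the product. H11 is the one atom that changes its place; no bond between heavy atoms forms or breaks, and the order of the chain stays as it was. The hydroxyl group and the two methyl groups take no part in the bonds that change, and N12 keeps its hydrogen. The product carries no formal charge on any atom. What stands at the end that was not there at the start is a carbon-carbon triple bond between C7 and C11, and a C3 with four single bonds, to its methyl group, its hydroxyl group, N12 and the former H11.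

All barriers here stand at ωB97M-V/def2-TZVP on geometries from B3LYP-D3(BJ)/def2-SVP in the gas phase; each barrier is counted from the minimum at the reactant end of the path. A frequency calculation at B3LYP-D3(BJ)/def2-SVP gives the zero-point and thermal terms; the temperature is 298.15 K. For the first reaction, in kcal/mol: 31.2 in electronic energy, 28.8 with zero-point energy, 28.1 as an enthalpy, 30.3 as a free energy (harmonic, 1 atm), 29.7 as a free energy (low modes after Grimme, 1 M).

The second reaction starts from a chain with no formal charges, and its heavy atoms run from C6 through C8 and N10 to C4. C6 carries one hydrogen and a methyl group and is doubly bonded to C8. C8 bears an amino group and is joined by a single bond to N10. N10 is doubly bonded to C4, which carries a methyl group and a second amino group. The reactant thus holds a carbon-carbon double bond and a carbon-nitrogen double bond, with one single bond between them. Counted the same way, the drawing has eleven bonds to hydrogen: three on each methyl group, two on each amino group and the one on C6.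

Here the two ends of the stretch meet: C4-C6 forms, and it is the one new bond of the step. The product is a four-membered ring that holds C4, N10, C8 and C6. C4-N10 drops to a single bond, C8-C6 drops to a single bond, and C8-N10 rises to a double bond. The two double bonds of the reactant thus give way to one double bond, between C8 and N10, and one new single bond, between C4 and C6. C4 ends with four single bonds, to its methyl group, its amino group, N10 and C6. What the end has that the start lacked is a ring, with the two amino groups on C4 and C8, on either side of N10. The methyl groups and the amino groups take no part in the bonds that change, and each hydrogen stays on its atom.

For the second reaction, in kcal/mol: 30.6 in electronic energy, 29.8 with zero-point energy, 29.2 as an enthalpy, 31.2 as a free energy (harmonic, 1 atm), 30.6 as a free energy (low modes after Grimme, 1 M).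

Each of the two drawings has one molecule on its left side and one on its right. A move of the standard state from 1 atm to 1 M changes neither free-energy barrier: one species goes in and one saddle point comes out in each reaction. What is left of the last step once the standard state is set aside, about -0.7 in the first reaction and about -0.6 kcal/mol in the second, is the low modes' treatment after Grimme.

Several differences can be read straight off the two drawings. The first reaction moves a hydrogen along a chain that stays open, and the second reaction closes a ring. The first reactant carries formal charges, and the second reactant carries none. The first molecule holds one nitrogen and one oxygen, and the second holds three nitrogens and no oxygen. The first product has a triple bond and no carbon-nitrogen double bond, and the second product has a carbon-nitrogen double bond and no triple bond. There are likenesses too. Each reaction has three labelled carbons and one labelled nitrogen, and the first has a named hydrogen besides. In each reactant the labelled nitrogen stands between two carbons, with a double bond to one of them and a single bond to the other. Each reactant also carries two methyl groups, on two different carbons of the chain.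

Read side by side, one or more of the bonds that form or break in the first reaction end at a hydrogen atom, in the second reaction none does; both start from one molecule and end as one; the two are paired because their electronic barriers lie within 5.0 kcal/mol, their heavy atoms within three, they share no molecule and are not of one class. The two barriers lie within 1.0 kcal/mol of each other at both ends of the series, in electronic energy and in free energy (low modes after Grimme, 1 M). Zero-point energy changes the first reaction's barrier less the second's by -1.6, the step to enthalpy by -0.1, the step to free energy by +0.2 and the last step by 0.0 kcal/mol: -1.5 kcal/mol in all, from +0.6 kcal/mol in electronic energy to -0.9 kcal/mol in free energy (low modes after Grimme, 1 M); a plus raises the first reaction's barrier against the second's. Of the four steps zero-point energy moves the gap most; that step leads in 74 of every 100 pairs of this kind (a hydrogen at the changing bonds in one reaction alone; both from one molecule to one) drawn as this one is, computed alike, in which one step leads at all. With zero-point energy the first reaction's barrier changes by -2.4 and the second reaction's by -0.8 kcal/mol: the lower step, by 1.6 kcal/mol, is the first reaction's.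

The bond C11-H11, which breaks in the hydrogen shift, stands at the end of the chain opposite C3, on the carbon that also bears a methyl group. Counted in the calculation, above 2,500 cm-1 the first reaction has nine modes in the reactant and eight at the saddle point, the second eleven and eleven; in both the first count equals the number of bonds to hydrogen atoms; in the first reaction one bond to hydrogen breaks, C11-H11, and one such mode is missing at the saddle point; in the second reaction none breaks and none is missing. Between the hydrogen shift and the ring closure, the first reaction's zero-point step has -4.2 from the modes above 2,500 cm-1 and +1.8 kcal/mol from all other modes together, the second's -0.1 and -0.7 kcal/mol: the part of the modes above 2,500 cm-1 is the lower in the first reaction, by 4.1 kcal/mol. With the hydrogen shift paired to the ring closure, as in 79 of 100 pairs of this kind, the reaction with a hydrogen among the atoms whose bonds form or break has the lower zero-point step; this share is counted over all pairs of the kind, and asks only which zero-point step is the lower. Stretches of bonds to hydrogen make up the modes above 2,500 cm-1; the first reaction's saddle point has one such stretch fewer than the reactant, that of the bond to hydrogen that breaks, and that stretch's zero-point energy comes off the barrier; all other modes together take back 2.5 kcal/mol of the 4.1 kcal/mol that the modes above 2,500 cm-1 put between the two zero-point steps.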